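Bonds to make, bonds to break: I read them off the step as drawn, `N#C[C:2]#[N+:3][CH-:9][C:5](C1CC1)=[O:4]>>N#C[c:2]1[n:3][cH:9][c:5](C2CC2)[o:4]1`. C2-O4 forms. Nothing breaks as drawn. C5-O4 drops to a single bond, and C9-C5 gains double-bond character. C2-N3 is drawn triple on the left and drops to a double bond. The chain runs C2, N3, C9, C5, O4, and its two ends join, so a ring closes. The product has a five-membered ring. The cyano group stays on C2 and the cyclopropyl group stays on C5.

As drawn, from left to right, this step is a ring closure of a C-acyl nitrile ylide to an oxazole.

So what is open? How high is the saddle point between the two ends? Is that height one number or several? What happens to it when I change the kind of energy, and what happens when I change the level?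

I fix the convention now. The level is ωB97M-V/def2-TZVP//B3LYP-D3(BJ)/def2-SVP in the gas phase, the energies are given in electronic energy and a barrier is counted from the reactant at its lowest located minimum, unless something else is named. The step carries a barrier of 4.2 kcal/mol in electronic energy above the reactant at its lowest located minimum at ωB97M-V/def2-TZVP//B3LYP-D3(BJ)/def2-SVP in the gas phase.

Now I go from one kind of energy to the next, keeping the same saddle point and the same reactant minimum. Zero-point energy comes in, and I have a barrier of 4.1 kcal/mol in electronic energy with zero-point energy above the reactant at its lowest located minimum at ωB97M-V/def2-TZVP//B3LYP-D3(BJ)/def2-SVP in the gas phase. Thermal terms are next. For enthalpy I get a barrier of 3.6 kcal/mol in enthalpy above the reactant at its lowest located minimum at ωB97M-V/def2-TZVP//B3LYP-D3(BJ)/def2-SVP in the gas phase.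

The next quantity is the one that enters the rate constant of the step: the gap between the saddle point and the reactant with temperature and the population of all their states counted in. With every mode harmonic, the calculation has a barrier of 5.0 kcal/mol in free energy (harmonic, 1 atm) above the reactant at its lowest located minimum at ωB97M-V/def2-TZVP//B3LYP-D3(BJ)/def2-SVP in the gas phase. I switch the treatment of the low modes and reach a barrier of 4.6 kcal/mol in free energy (low modes after Grimme, 1 atm) above the reactant at its lowest located minimum at ωB97M-V/def2-TZVP//B3LYP-D3(BJ)/def2-SVP in the gas phase.

The standard state comes last. I switch it for the harmonic value and arrive at a barrier of 5.0 kcal/mol in free energy (harmonic, 1 M) above the reactant at its lowest located minimum at ωB97M-V/def2-TZVP//B3LYP-D3(BJ)/def2-SVP in the gas phase. I switch it for the other treatment and arrive at a barrier of 4.6 kcal/mol in free energy (low modes after Grimme, 1 M) above the reactant at its lowest located minimum at ωB97M-V/def2-TZVP//B3LYP-D3(BJ)/def2-SVP in the gas phase.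

Now I hold the geometries still and change the level. With the saddle point and the minima on both sides kept as optimised at B3LYP-D3(BJ)/def2-SVP, the barrier in electronic energy above the reactant at its lowest located minimum in the gas phase comes to 2.5 kcal/mol at B3LYP-D3(BJ)/def2-SVP, 3.4 kcal/mol at B3LYP/6-31G(d), 4.9 kcal/mol at M06-2X/def2-TZVP, 4.3 kcal/mol at ωB97X-D/6-311+G(d,p) and 4.2 kcal/mol at ωB97M-V/def2-TZVP.

I take the shifts one at a time. Set against B3LYP-D3(BJ)/def2-SVP, B3LYP/6-31G(d)//B3LYP-D3(BJ)/def2-SVP moves the barrier, counted from the reactant at its lowest located minimum, by 0.9 kcal/mol: the two values count as about the same; both barriers are in electronic energy in the gas phase. The next one has the same form. Set against B3LYP-D3(BJ)/def2-SVP, M06-2X/def2-TZVP//B3LYP-D3(BJ)/def2-SVP raises the barrier, counted from the reactant at its lowest located minimum, by 2.4 kcal/mol; both barriers are in electronic energy in the gas phase. One remains. Set against B3LYP-D3(BJ)/def2-SVP, ωB97X-D/6-311+G(d,p)//B3LYP-D3(BJ)/def2-SVP raises the barrier, counted from the reactant at its lowest located minimum, by 1.8 kcal/mol; both barriers are in electronic energy in the gas phase.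

Where does the step lead? The step has a reaction energy that comes to -38.0 kcal/mol in electronic energy between the minima at the two ends of the path at B3LYP-D3(BJ)/def2-SVP in the gas phase. The same path has a reaction energy that comes to -49.3 kcal/mol in electronic energy between the minima at the two ends of the path at ωB97M-V/def2-TZVP//B3LYP-D3(BJ)/def2-SVP in the gas phase.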